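The bonds to be made and broken stand in the labels of `CC[C@@H:3]1O[CH2:6][CH:5]=[CH:2]1>>CC[c:3]1o[cH:6][cH:5][cH:2]1.[H][H]`: H3-H6 forms, while H3-C3 and C6-H6 break. The step drawn here, read from left to right, is a loss of dihydrogen from a five-membered ring (a 1,4-elimination across the ring).

The reactant, `CC[C@H:3]1[CH:2]=[CH:5][CH2:6]O1`, is an ethyl-substituted dihydrofuran. Its ring holds five atoms, four carbons and one oxygen, and it carries one carbon-carbon double bond. Going round the ring from the oxygen, the named atoms run C3, C2, C5, C6, with C6 bonded back to the oxygen. The two carbons that give up hydrogen, C3 and C6, are therefore the two ring neighbours of the oxygen, and each is bonded to it directly. C3 bears four different neighbours: the ring oxygen, C2, H3 and the ethyl group. It is the one stereocentre of the molecule as drawn. C6 is a methylene carbon, bearing H6 and a second hydrogen. C2 and C5 are the two carbons of the double bond, each with one hydrogen of its own; C2 stands next to C3, and C5 stands next to C6. Beside the reacting carbons there are thus the ring oxygen on C3 and C6 alike, the double bond on each through its neighbour, and the ethyl group on C3 alone.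

The products are `CC[c:3]1[cH:2][cH:5][cH:6]o1`, an ethylfuran, and dihydrogen, `[H][H]`. The two atoms of the dihydrogen come from two different ring carbons: H3 from C3 and H6 from C6. In the drawn ring of the product, C3-C2 rises to a double bond, C5-C6 rises to a double bond, and C2-C5 drops to a single bond. The ring keeps its five atoms, and the oxygen still stands between C3 and C6. The ethyl group remains on C3, which now bears no hydrogen and is a stereocentre no longer. C6 keeps its second hydrogen, and C2 and C5 keep theirs. One bond forms, two bonds break, and three ring bonds change their order in the same step.

A bond's progress is the share made of its change in Wiberg bond order from end to end of the path; the energies, electronic, in the gas phase, at B3LYP-D3(BJ)/def2-SVP, count from the minimum at the reactant end of the path. The step has a barrier of 50.1 kcal/mol and a reaction energy of +10.5 kcal/mol. At the saddle point H3-H6 measures 1.06 Å (bond order 0.42), H3-C3 measures 1.51 Å (bond order 0.45) and C6-H6 measures 1.49 Å (bond order 0.47). On the mean the three forming and breaking bonds have come 47% of their way at the saddle point; the 128 steps of its class computed alike show a median of 47%, eight of ten between 45% and 55%: this step lies inside that span. Up to a reaction energy of +10.1 kcal/mol, their median, these steps make up the less uphill half, with saddle points at a median of 45%; the other half at 48%: in this class the bonds have come less far at the saddle points of the less uphill steps; this step is of the more uphill half. From class to class: of the 87 classes computed alike, the third whose median reaction energies are the most downhill (-107.9 kcal/mol to -31.5 kcal/mol) has its classes' saddle points at a median of 27%, the middle third 39%, the third at the uphill end (-9.5 kcal/mol to +39.7 kcal/mol) 51%; this step's class, at +10.1 kcal/mol, is of the last third; for related steps textbooks know this direction, the more downhill the earlier the saddle point, as the Hammond postulate. Eight of ten or more of the steps of this step's class keep within 8 points of its median; allow for as much on a next step of the class; less far the less uphill that next step is.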